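Groups at the reacting atoms, straight from the drawing `C[N:9]=[N+:2]=[N-:1].CCOC(=O)C[C:5]#[CH:7]>>CCOC(=O)C[c:5]1[n:9](C)[n:2][n:1][cH:7]1`: a methyl group sits on N9, and N1 at the far end of the azide chain carries no group at all. N2 stands between them, bonded to both, with a formal plus charge, while N1 has the formal minus charge. This molecule is methyl azide. Its partner is an ethyl ester with a terminal triple bond. C7 is the end carbon and bears one hydrogen. C5 bears a methylene group, and that methylene is bonded to the carbonyl carbon of the ester group, which puts one carbon between the triple bond and the ester group. Two bonds form in this step: N9-C5 joins the methyl-bearing nitrogen to the substituted alkyne carbon, and N1-C7 joins the bare end of the azide to the terminal carbon. C5-C7, a triple bond in the alkyne, becomes a ring bond. The new ring in the product is five-membered, with three nitrogens and two carbons, and the nitrogen with the methyl group stands next to the carbon with the methylene group.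

We have computed 52 reactions of this reaction's class ourselves and counted them into a card (a summary in numbers, counted over reactions of one class); as drawn, each of them is a 1,3-dipolar cycloaddition of an azide to an alkyne; all of them pair an azide with a terminal alkyne; where a reaction has more than one path, the card counts the one that bonds the substituted carbon of the alkyne to the substituted nitrogen of the azide. What changes across the card's reactions: the group on the azide's nitrogen and the group on the methylene carbon beside a terminal triple bond; apart from that they are drawn alike. Energies are electronic energies at ωB97M-V/def2-TZVP//B3LYP-D3(BJ)/def2-SVP in the gas phase; a barrier counts from the separated molecules. With 18.0 kcal/mol as their median, eight of ten of the card's barriers fall between 16.4 kcal/mol and 19.3 kcal/mol. For a member left out, the estimate by the others' median lies 1.1 kcal/mol from its calculated barrier on the mean; it comes within two kcal/mol for 88% of the members. This reaction's own estimate, made without it, is 18.0 kcal/mol. For this reaction the calculation gives a barrier of 17.3 kcal/mol. Held against the range that eight in ten of the card's barriers fill, this barrier lies inside it. By 0.7 kcal/mol the estimate is too high: a miss smaller than the card's mean error, 1.1 kcal/mol. At the saddle point, N9-C5: between 2.20 Å and 2.25 Å in eight of ten of the card's reactions, 2.23 Å by the card's estimate, 2.24 Å in the calculation; N1-C7: between 2.10 Å and 2.16 Å in eight of ten of the card's reactions, 2.12 Å by the card's estimate, 2.10 Å in the calculation. N9-C5 is the longer of the two forming bonds in the card's estimate and in the calculation alike.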